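Two molecules meet here. In the allyl partner `CO[B:5](OC)[CH2:8][CH:3]=[CH2:4]`, boron B5 carries two methoxy groups and the allyl chain, bound through its methylene carbon C8. C8 is joined to C3, and C3 is double-bonded to the terminal carbon C4. These three chain carbons bear hydrogen and no other group. In the aldehyde `c1coc([CH:6]=[O:1])n1`, the carbonyl carbon C6 bears O1 and one hydrogen and sits directly on a five-membered oxazole ring, at the ring carbon between the ring oxygen and the ring nitrogen.

With labels on the reacting atoms, the step on the boat path is `CO[B:5](OC)[CH2:8][CH:3]=[CH2:4].c1coc([CH:6]=[O:1])n1>>CO[B:5](OC)[O:1][C@@H:6](c1ncco1)[CH2:4][CH:3]=[CH2:8]`. C4-C6 forms, B5-O1 forms and C8-B5 breaks. In the same step C3-C8 rises to a double bond, while C4-C3 and O1-C6 each drop to a single bond. The two paths share this whole list of bonds. They part in the shape of the transition state, where O1, B5, C8, C3, C4 and C6 form a ring of six atoms: a boat on one path, a chair on the other. The boat path ends at `[CH2:8]=[CH:3][CH2:4][C@@H:6]([O:1][B:5](OC)OC)c1ncco1` and the chair path at `[CH2:8]=[CH:3][CH2:4][C@H:6]([O:1][B:5](OC)OC)c1ncco1`, two products that are mirror images; the hand drawn is arbitrary, as each path gives both enantiomers.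

From the structures alone, the forecaster reasoned that the closed ring of six atoms would control the reaction and that both shapes would be open to it. In the chair the substituents should spread out, with the oxazole ring away from the methoxy groups on boron. In the boat C8 and C6 would be brought toward each other across the ring. The bonds along its two sides would be eclipsed. The oxazole ring should also lean over the ring and come near one methoxy group on boron. The forecaster judged that the ring nitrogen next to C6 could not reach boron in either shape. The forecaster expected that the chair path would have the lower barrier, and that the boat would be penalised by eclipsing and by that approach to the methoxy group.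

The level is ωB97M-V/def2-TZVP//B3LYP-D3(BJ)/def2-SVP in the gas phase and the energies are given in electronic energy, unless something else is named; a barrier is counted from the separated molecules. On the order of the two paths, the blind forecast that the chair path would have the lower barrier holds: the barrier in electronic energy above the separated molecules at ωB97M-V/def2-TZVP//B3LYP-D3(BJ)/def2-SVP in the gas phase on the chair path, 4.4 kcal/mol, is lower than that on the boat path, 10.9 kcal/mol. The size of the separation: the blind forecast of 3.0 kcal/mol for the gap by which the chair path would lie below the other, both barriers taken in electronic energy above the separated molecules at ωB97M-V/def2-TZVP//B3LYP-D3(BJ)/def2-SVP in the gas phase, came out 3.5 kcal/mol too small. In the calculation, the chair path is favoured over the boat path, of the paths computed: the barrier in electronic energy above the separated molecules at ωB97M-V/def2-TZVP//B3LYP-D3(BJ)/def2-SVP in the gas phase of the boat path lies 6.5 kcal/mol above that of the chair path.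

What do the two saddle points look like? The optimised boat structure has 2.41 Å for C4-C6 and 1.52 Å for B5-O1 and 1.81 Å for C8-B5 at the boat transition state. The optimised chair structure has 2.32 Å for C4-C6 and 1.58 Å for B5-O1 and 1.74 Å for C8-B5 at the chair transition state.

How far has each bond come at these two points? Bond orders are Wiberg bond orders in the IAO basis, at B3LYP-D3(BJ)/def2-SVP. At the boat transition state, B5-O1 is further along than C4-C6, and at the boat transition state, B5-O1 is further along than C8-B5. At the chair transition state, B5-O1 is further along than C4-C6, and at the chair transition state, B5-O1 is further along than C8-B5. Set side by side, the two paths are about the same in the mean share of their change in bond order that the three forming and breaking bonds have made and the synchronicity, all at the transition state.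

What of the individual distances? For the new carbon-carbon bond, C4-C6 at the chair transition state, 2.32 Å, is shorter than that bond at the boat transition state, 2.41 Å. At boron, B5-O1 at the chair transition state, 1.58 Å, is longer than that bond at the boat transition state, 1.52 Å. For the bond that boron gives up, C8-B5 at the chair transition state, 1.74 Å, is shorter than that bond at the boat transition state, 1.81 Å.

Two further comparisons of energy remain. Between the two sides of the reaction, the reaction energy in electronic energy between the separate, relaxed molecules of the two sides at ωB97M-V/def2-TZVP//B3LYP-D3(BJ)/def2-SVP in the gas phase on the chair path, -45.4 kcal/mol, and that on the boat path, -44.9 kcal/mol, are about the same. The small gap between them can only come from the conformers computed. In a second computed pair of barriers, the barrier in electronic energy above the separated molecules at B3LYP-D3(BJ)/def2-SVP in the gas phase on the boat path, 3.2 kcal/mol, is higher than that on the chair path, -1.7 kcal/mol.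

Does the C8-B5 distance at the transition state go along with the barrier in this pair?

In this pair the lower barrier in electronic energy above the separated molecules at ωB97M-V/def2-TZVP//B3LYP-D3(BJ)/def2-SVP in the gas phase goes with the shorter C8-B5 distance at the transition state.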